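Bonds are made and broken at the metal in this step: `[Rh+2:1]<-1<-2<-3<-4([O:4]C(C(C)(C)C)=[O:5])(<-[cH]5[cH]1[cH]4[cH-]2[cH]35)<-[n:3]1c(-c2ccc(c[cH:6]2)O)cc(cc1N(CC(C)C)C)-c1ccccc1>>[Rh+2:1]1<-2<-3<-4<-5(<-[n:3]6c(cc(cc6-c6ccc(O)c[c:6]61)-c1ccccc1)N(C)CC(C)C)(<-[cH]1[cH]5[cH]4[cH]3[cH-]12)<-[O:4]=C(C(C)(C)C)[OH:5]`. As drawn, Rh1-C6 and H6-O5 form, and C6-H6 breaks. What happens here is a carbon-hydrogen cleavage at rhodium in which a bound carboxylate takes the hydrogen. In the starting complex Rh1 carries cyclopentadienyl and pivalate. OrbMol v2 (a neural network potential) yielded both energies and geometries. A further ligand on the metal is a substituted pyridine, held through its ring nitrogen N3. At the carbon beside N3 this pyridine carries a phenol ring, attached at the position para to the hydroxyl group, and C6 is the ring carbon ortho to that junction. The other carbon beside N3 bears an amino nitrogen with a methyl and an isobutyl group, and the carbon para to N3 bears a phenyl group. The pivalate sits on the metal through O4, and O5 is the oxygen that receives H6. In the drawn end, a ring closes through the metal, N3, the pyridine carbon, the phenol junction carbon and C6, while the pivalic acid stays on the metal through O4, with O5 now carrying the former H6.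

Does C6 already lie near the metal before the transfer begins? How far has H6 moved from C6 toward O5 at the top of the barrier, and how far has C6 come in toward the metal? What does the climb cost, and where does the end lie against the start?

At the start C6 is within reach of Rh1, a contact that is not drawn. At the top of the barrier Rh1-C6 measures 2.20 Å; it is 2.56 Å in the starting form and 2.00 Å in the final form. C6-H6 is 1.08 Å in the starting form and 1.25 Å at the top of the barrier. At the top of the barrier H6-O5 is 1.42 Å, in the final form 0.98 Å. The angle C6-H6-O5 measures 164° at the top of the barrier. In the starting form Rh1-O4 is 2.04 Å, at the top of the barrier 2.08 Å, in the final form 2.16 Å. At the top of the barrier Rh1-N3 reads 2.13 Å; it is 2.10 Å in the starting form and 2.13 Å in the final form. The angle N3-Rh1-C6 is 79° at the top of the barrier and 80° in the final form. The angle O4-Rh1-C6 measures 98° at the top of the barrier. The complex bears one positive charge in all, and the counterion was left out. OrbMol v2 was fitted to ωB97M-V/def2-TZVPD; a small network trained at this level on similar steps corrected the electronic energies. The start is the form with one carboxylate arm free, and the cost of getting there from the chelate is left out. The measure is gas-phase electronic energy, from the starting form. The step requires a climb of 8.3 kcal/mol to the saddle point. The path started from one initial conformer. The end lies 17.7 kcal/mol below the start. Zero-point energy is missing from the electronic energies, while a hydrogen moves in this step.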